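`O=c1o[cH:2][cH:6][c:3](C(F)(F)F)[cH:5]1.[CH:7]#[CH:8]>>O=C1O[C@@H:2]2[CH:6]=[C:3](C(F)(F)F)[C@H:5]1[CH:7]=[CH:8]2`

`O=c1o[cH:2][cH:6][c:3](C(F)(F)F)[cH:5]1.CS[C:8]#[CH:7]>>CS[C:8]1=[CH:7][C@H:5]2C(=O)O[C@@H:2]1[CH:6]=[C:3]2C(F)(F)F`

Read from left to right, both reactions drawn here are of one class: each is a Diels-Alder reaction of a 2-pyrone with an alkyne.

Both reactions share one pyrone: a six-membered ring of one oxygen atom and five carbon atoms, with a carbonyl group in the ring and a trifluoromethyl group on C3. In this ring, C2 stands next to the ring oxygen, C5 stands next to the carbonyl carbon, and C6 links C2 to C3. As drawn, the double bonds of the ring are C6-C2 and C5-C3. The partner is an alkyne with the triple bond C7-C8. In the hydrogen member it is acetylene. In the methylthio member, a sulfur atom is joined to C8 and carries a methyl group, while C7 keeps its hydrogen atom. Two bonds form in each reaction, C5-C7 and C2-C8, and no bond breaks as drawn. C6-C2 drops to a single bond, and so does C5-C3. C3-C6 rises to a double bond, and C7-C8 becomes a double bond. The one group that is changed stands on C8: a hydrogen atom in the hydrogen member, the methylthio group in the methylthio member. C8 is itself a reacting atom, one end of the new bond C2-C8. Each product is a bicyclic lactone with C2 and C5 as bridgeheads, joined by three two-atom bridges: C6 with C3, C7 with C8, and the ring oxygen with the carbonyl carbon.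

Electronic energy and the gas phase hold for every barrier here; gaps of 1.0 kcal/mol or less are left uncalled; each structure is the one optimised at B3LYP-D3(BJ)/def2-SVP, whatever the level of its energy; either member's barrier starts from the separated molecules.

The barriers at B3LYP-D3(BJ)/def2-SVP are 17.7 kcal/mol for the hydrogen member and 14.9 kcal/mol for the methylthio member, a gap of 2.8 kcal/mol with the methylthio member as the lower.

The hydrogen member's barrier stands at 20.7 kcal/mol and the methylthio member's at 18.0 kcal/mol at B3LYP-D3(BJ)/def2-TZVP, a gap of 2.7 kcal/mol with the methylthio member as the lower.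

From B3LYP-D3(BJ)/def2-SVP to B3LYP-D3(BJ)/def2-TZVP the hydrogen member's barrier moves by +3.0 kcal/mol and the methylthio member's by +3.1 kcal/mol; the gap, the methylthio member's barrier less the hydrogen member's, goes from -2.8 kcal/mol to -2.7 kcal/mol: a move of 0.1 kcal/mol.

Across 533 counted pairs of 315 reactions in this class, a single barrier moves by a median of 3.7 kcal/mol, the gap of a pair by a median of 0.5 kcal/mol, signs left aside; eight of ten gaps keep within 1.0 kcal/mol; counted over the 344 pairs whose gap is called at B3LYP-D3(BJ)/def2-SVP: the same order at B3LYP-D3(BJ)/def2-TZVP in 296, the other order in none, too close to call in 48; this pair is among those counted.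

Where a further pair of the class comes in, take the gap at B3LYP-D3(BJ)/def2-SVP as the estimate of the gap at B3LYP-D3(BJ)/def2-TZVP, usually to within 1.0 kcal/mol; the barriers themselves move at least twice as far: 3.7 kcal/mol in the median against 0.5 kcal/mol; none of these numbers says how accurate either level is.

This pair's gap moves by 0.1 kcal/mol, within the 1.0 kcal/mol that eight of ten keep; and the order stands: the lower barrier is the methylthio member's at B3LYP-D3(BJ)/def2-SVP and at B3LYP-D3(BJ)/def2-TZVP.

How often such an estimate holds was counted on some computed cases of the class; for further cases it may hold less often.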